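I start with the drawing. One partner is the ring `O=c1o[cH:6][cH:2][cH:3][cH:1]1`. C1 stands next to the ring carbonyl carbon. C6 carries the ring oxygen. The other partner in the formyl member is `C/[CH:5]=[CH:8]/C=O`. C5 carries a methyl group and C8 carries a formyl group. The methyl member has `C/[CH:8]=[CH:5]/C` in its place, with a methyl group on each alkene carbon. That is the one change. It sits directly on C8, an atom that gains a bond. I write the formyl reaction out in full: `O=c1o[cH:6][cH:2][cH:3][cH:1]1.C/[CH:5]=[CH:8]/C=O>>C[C@H:5]1[C@H:6]2OC(=O)[C@H:1]([CH:3]=[CH:2]2)[C@@H:8]1C=O`. Two bonds form, C1-C8 and C6-C5. In the product C3-C2 rises to a double bond, and C8-C5, C1-C3 and C6-C2 drop to single bonds.

What should the change do? The forecaster reasoned that the formyl group would pull down the empty orbital of its alkene. It thought the methyl group would push that orbital up and, mistakenly, that this would spoil the match with an electron-poor ring; a donor improves that match by raising the alkene's filled orbital. The forecaster expected the formyl member to have the lower barrier. It expected the gap to mirror the contrast between an activated alkene and an unactivated one.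

Here the level is ωB97M-V/def2-TZVP//B3LYP-D3(BJ)/def2-SVP in the gas phase, energies are told in electronic energy and a barrier is measured from the separated molecules, save where something else is named. First the direction. The blind forecast that the formyl member would have the lower barrier holds: the barrier in electronic energy above the separated molecules at ωB97M-V/def2-TZVP//B3LYP-D3(BJ)/def2-SVP in the gas phase for the formyl member, 19.1 kcal/mol, is lower than that for the methyl member, 21.8 kcal/mol. Now the size of the effect. The barrier in electronic energy above the separated molecules at ωB97M-V/def2-TZVP//B3LYP-D3(BJ)/def2-SVP in the gas phase of the formyl member lies 2.7 kcal/mol below that of the methyl member. The blind forecast of 6.0 kcal/mol for the gap by which the formyl member would lie below the other, both barriers taken in electronic energy above the separated molecules at ωB97M-V/def2-TZVP//B3LYP-D3(BJ)/def2-SVP in the gas phase, came out 3.3 kcal/mol too large.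

I turn to the transition states. By bond order is meant the Wiberg bond order in the IAO basis, by charge the IAO charge, at B3LYP-D3(BJ)/def2-SVP. The group stands on C8. The bond to ask about is C1-C8, the one that C8 gains. The share of its change in bond order that C1-C8 has made at the transition state of the methyl member, 36%, is larger than that at the transition state of the formyl member, 29%. Then the other new bond, C6-C5. The share of its change in bond order that C6-C5 has made at the transition state of the formyl member, 51%, is larger than that at the transition state of the methyl member, 43%. I compare the two bonds inside the formyl member. C6-C5 is further along than C1-C8 at the transition state of the formyl member.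

Now I read the charges, starting at the changed atom. The charge on C8 at the transition state of the formyl member, -0.18 e, is more negative than that at the transition state of the methyl member, -0.10 e. Then its alkene neighbour. The charge on C5 at the transition state of the formyl member, -0.10 e, is more positive than that at the transition state of the methyl member, -0.13 e. I cross to the ring and take the atom bonded to oxygen. The charge on C6 at the transition state of the methyl member, 0.09 e, and that at the transition state of the formyl member, 0.09 e, are about the same. At the ring's other end, the formyl member shows a charge of -0.18 e on C1 at the transition state of the formyl member, and the methyl member shows a charge of -0.20 e on C1 at the transition state of the methyl member.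

How far along the path do the two stand? The transition state is early in both members.

Where does the step end? The formyl member closes to `C[C@@H]1[C@@H](C=O)[C@H]2C=C[C@@H]1OC2=O`, and the methyl member closes to `C[C@H]1[C@H](C)[C@H]2C=C[C@@H]1C(=O)O2`. The reaction energy in electronic energy between the separate, relaxed molecules of the two sides at ωB97M-V/def2-TZVP//B3LYP-D3(BJ)/def2-SVP in the gas phase for the methyl member, -30.3 kcal/mol, is lower than that for the formyl member, -26.5 kcal/mol.

I take one more pair of barriers. The barrier in electronic energy above the separated molecules at B3LYP-D3(BJ)/def2-SVP in the gas phase for the formyl member, 14.5 kcal/mol, is lower than that for the methyl member, 17.9 kcal/mol.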